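On seeing `C=N[C:7](=[O:1])[CH:3]([CH3:2])O` and `C=N[C:7]1([CH3:2])[O:1][CH:3]1O`, the forecaster thought of a methyl shift joined to the closure of an oxirane. The drawn structures set the frame. The methyl carbon C2 is bonded to C3, the carbon that bears the hydroxyl group, and C3 is bonded to the carbonyl carbon C7, which carries O1 and the imine nitrogen. In the product a ring of three atoms holds C7, O1 and C3, and the methyl group stands on C7. The bond C3-C2 breaks, C2-C7 forms, and C3-O1 forms.

The forecaster reasoned that the reactant is the comfortable side, with its carbonyl group next to the imine. It reasoned that the product gives up the carbonyl double bond for a small ring, so the step should cost much energy. From that cost the forecaster inferred that the transition state would look like the product. A methyl group was thought to bridge two carbons poorly, so the barrier should lie above anything reached thermally. The forecaster pictured a methyl group bridging C3 and C7, and it expected the forming bond to be somewhat shorter than the breaking one.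

The geometry of the saddle point comes first. There the reacting atoms C2, C3, C7 and O1 form a ring of four atoms, and the vibrational analysis yields a single imaginary frequency of 475i cm-1. For the new bond of the methyl group the optimised structure has a C2-C7 distance of 1.67 Å at the transition state, which may be set beside a C2-C7 distance of 1.51 Å at the product end of the path. The blind forecast of 1.98 Å for C2-C7 at the transition state was 0.31 Å too long. The bond that the methyl group gives up starts from a C3-C2 distance of 1.53 Å at the reactant end of the path, and at the saddle point the calculation finds a C3-C2 distance of 2.27 Å at the transition state. On this second length, the forecast of 2.08 Å for C3-C2 was 0.19 Å too short. The ring-closing contact stands at a C3-O1 distance of 2.31 Å, against a C3-O1 distance of 1.42 Å at the product end of the path.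

How far has each bond come at this point? A convention is needed here: by bond order is meant the Wiberg bond order in the IAO basis, by charge the IAO charge, at B3LYP-D3(BJ)/def2-SVP. For the bond to C7, C2-C7 has made 71% of its change in bond order at the transition state. For the departing bond, C3-C2 has made 83% of its change in bond order, whereas C3-O1 has made 19% of its change in bond order. As for the sequence, along the path C2-C7 changes before C3-O1, and along the path C3-O1 lags behind C3-C2. Over the whole set, on average the three forming and breaking bonds stand at 58% of their change in bond order at the transition state. Regarding the place of the saddle point on the path, the blind forecast that the transition state would be late does not hold: this is a central transition state.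

The energies remain, and their convention is stated once: what follows is electronic energy at ωB97M-V/def2-TZVP on geometries from B3LYP-D3(BJ)/def2-SVP in the gas phase wherever nothing else is named, with each barrier counted from the minimum at the reactant end of the path. The two ends of the path are separated by a reaction energy of 18.3 kcal/mol in electronic energy between the minima at the two ends of the path at ωB97M-V/def2-TZVP//B3LYP-D3(BJ)/def2-SVP in the gas phase. Two other functionals are available for the climb: one yields a barrier of 74.0 kcal/mol in electronic energy above the minimum at the reactant end of the path at B3LYP-D3(BJ)/def2-SVP in the gas phase. Another yields a barrier of 72.9 kcal/mol in electronic energy above the minimum at the reactant end of the path at M06-2X/def2-TZVP//B3LYP-D3(BJ)/def2-SVP in the gas phase. The reference method assigns the step a barrier of 72.7 kcal/mol in electronic energy above the minimum at the reactant end of the path at ωB97M-V/def2-TZVP//B3LYP-D3(BJ)/def2-SVP in the gas phase. The blind forecast of 62.0 kcal/mol for the barrier in electronic energy above the minimum at the reactant end of the path at ωB97M-V/def2-TZVP//B3LYP-D3(BJ)/def2-SVP in the gas phase was 10.7 kcal/mol too low.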